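The bonds to be made in `O=[N+]([O-])c1cccc([C:5]([CH:1]=[C:9]=[O:10])=[O:3])c1.C[C:6]#[CH:4]>>C[c:6]1[o:3][c:5](-c2cccc([N+](=O)[O-])c2)[cH:1][c:9](=[O:10])[cH:4]1` are two, O3-C6 and C9-C4, and none has to be broken outright. O3 is the carbonyl oxygen on C5, and C9 is the ketene carbon that carries O10. C6 and C4 are the two alkyne carbons, and C6 bears the methyl group. Four drawn bonds are rewritten in the same step: C5-C1 rises to a double bond, O3-C5 drops to a single bond, C1-C9 drops to a single bond, and C6-C4 drops from a triple to a double bond. The nitrophenyl group stays on C5 throughout. The product carries a six-membered ring with one oxygen in it.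

As drawn, from left to right, this step is a [4+2] cycloaddition of an alpha-oxoketene with an alkyne to a 4H-pyran-4-one.

What, then, is "the barrier" of this saddle point? How high does it stand above the separated molecules, and how far does that figure move when the same geometries are evaluated at other levels? Any answer needs a stated convention. What follows is electronic energy at ωB97M-V/def2-TZVP on geometries from B3LYP-D3(BJ)/def2-SVP in the gas phase wherever nothing else is named, with each barrier counted from the separated molecules.

For this saddle point, the calculation finds a 19.4 kcal/mol barrier in electronic energy above the separated molecules at ωB97M-V/def2-TZVP//B3LYP-D3(BJ)/def2-SVP in the gas phase.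

That figure is one of several attached to the same structure. Keeping the geometries and exchanging only the method of evaluation brings out the others: on the geometries optimised at B3LYP-D3(BJ)/def2-SVP, the saddle point's and those of the minima on both sides, the barrier in electronic energy above the separated molecules in the gas phase comes to 11.8 kcal/mol at B3LYP-D3(BJ)/def2-SVP, 15.0 kcal/mol at B3LYP-D3(BJ)/def2-TZVP, 18.8 kcal/mol at M06-2X/6-311+G(d,p), 20.0 kcal/mol at M06-2X/def2-TZVP and 19.4 kcal/mol at ωB97M-V/def2-TZVP.

How large is each departure from the level that supplied the geometries? The comparison begins with the same functional in a different basis set: set against B3LYP-D3(BJ)/def2-SVP, B3LYP-D3(BJ)/def2-TZVP//B3LYP-D3(BJ)/def2-SVP raises the barrier, counted from the separated molecules, by 3.2 kcal/mol, both in electronic energy in the gas phase. A different functional enters next, and set against B3LYP-D3(BJ)/def2-SVP, M06-2X/6-311+G(d,p)//B3LYP-D3(BJ)/def2-SVP raises the barrier, counted from the separated molecules, by 7.0 kcal/mol, both in electronic energy in the gas phase. The last comparison stays with that functional and exchanges its basis set, and set against B3LYP-D3(BJ)/def2-SVP, M06-2X/def2-TZVP//B3LYP-D3(BJ)/def2-SVP raises the barrier, counted from the separated molecules, by 8.2 kcal/mol, both in electronic energy in the gas phase.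

Where, finally, does the step lead?

The step has a reaction energy of -56.9 kcal/mol in electronic energy between the minima at the two ends of the path at B3LYP-D3(BJ)/def2-SVP in the gas phase.

The path shows a reaction energy of -52.1 kcal/mol in electronic energy between the minima at the two ends of the path at ωB97M-V/def2-TZVP//B3LYP-D3(BJ)/def2-SVP in the gas phase.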